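The bonds to be made and broken are named by the atom labels of `CN(C)[C:6]([N-:5][N+:2]#[C:7]C)=[O:3]>>CN(C)[c:6]1[n:5][n:2][c:7](C)[o:3]1`. As drawn, from left to right, this step is a ring closure of an N-acyl nitrile imine to a 1,3,4-oxadiazole. The one bond to be made is C7-O3, which joins the carbonyl oxygen O3 to the carbon C7 at the far end of the chain. The list holds no bond that breaks outright: N5-C6, C7-N2 and C6-O3 each change their order, and all three atom pairs stay bonded in the product.

The reactant has no ring. Read along its chain, the labelled atoms run O3, C6, N5, N2, C7. O3 is doubly bonded to C6. Besides O3 and N5, C6 carries a dimethylamino group through that group's nitrogen. N5 bears the formal negative charge and has single bonds to C6 and to N2. N2 bears the formal positive charge and is triply bonded to C7. C7 carries a methyl group. The two formal charges stand on neighbouring atoms, and the molecule as a whole is neutral.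

In the drawn change, C6-O3 drops to a single bond. N5-C6 rises to a double bond. C7-N2, triple in the reactant, drops to a double bond. The link between the two nitrogens is drawn single on both sides, and the methyl and dimethylamino groups carry no label of a reacting atom.

What is new in the product is a five-membered ring, closed by C7-O3 through the two ends of the chain. Both formal charges are gone, O3 now stands between two carbons, and the dimethylamino group on C6 and the methyl group on C7 are ring substituents. Both barriers count from the reactant at its lowest located minimum, at B3LYP-D3(BJ)/def2-SVP in the gas phase, with geometries and harmonic frequencies of that level; in this class one molecule passes through the saddle point. Zero-point energy is what a molecule's vibrations keep at absolute zero; a barrier takes in its change from starting point to saddle point. A correction of -0.5 kcal/mol leads from 8.9 kcal/mol in electronic energy to 8.4 kcal/mol with zero-point energy. 97 reactions of the class are counted: their median correction is -0.4 kcal/mol, and four of five run from -0.5 kcal/mol to -0.3 kcal/mol. Taking 0.4 kcal/mol off the electronic barrier of each of these reactions gave the one with zero-point energy to within 0.1 kcal/mol in at least four cases in five: the margin to keep. Here: 8.5 kcal/mol with the median correction, 8.4 kcal/mol by the calculation: 0.1 kcal/mol apart, inside the margin.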